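What do the drawn structures alone tell us? The reactant `[H]/[N:6]=[CH:5]\[CH2:2][CH2:1][OH:3]` carries a hydroxyl group on the methylene carbon C1, and C1 is joined through a second methylene carbon, C2, to the imine carbon C5, which is doubly bonded to N6. The nitrogen bears one hydrogen of its own. The products are `[O:3]=[CH2:1]` and `[NH2:6][CH:5]=[CH2:2]`. Comparing the two sides, the hydroxyl hydrogen H3 has changed owner. The bond O3-H3 breaks and N6-H3 forms. The chain is split as well: C1-C2 breaks. The remaining changes can also be read from the drawings. C1-O3 rises to a double bond, C2-C5 rises to a double bond, and C5-N6 drops to a single bond. At the saddle point the reacting atoms form a ring of six atoms.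

Where was that saddle point located? The geometry, and the minima on both sides of it, were optimised at B3LYP-D3(BJ)/def2-SVP, with the gas phase as medium. Every other level named below is a single point on those structures.

Before any energy is quoted, a sceptic has to know what is being counted and from where. The convention is this: barriers are counted from the minimum at the reactant end of the path; unless something else is named they are given in electronic energy, in the gas phase, at B3LYP-D3(BJ)/def2-SVP.

How high is the barrier, and how does the number depend on the level that is asked? What does the dispersion term contribute, and what does a change of level do?

The dispersion term comes up for inspection at once. The computed result is that at B3LYP-D3(BJ)/def2-SVP, in electronic energy, the D3(BJ) dispersion term moves the barrier, counted from the minimum at the reactant end of the path, by 0.8 kcal/mol, which counts as about the same.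

Then the third level has to be asked the same thing, and the answer is that going from B3LYP-D3(BJ)/def2-SVP to ωB97M-V/def2-TZVP//B3LYP-D3(BJ)/def2-SVP, in electronic energy in the gas phase, raises the barrier, counted from the minimum at the reactant end of the path, by 6.4 kcal/mol.

With the shifts known, what are the barriers themselves? In the calculation, with the saddle point and the minima on both sides kept as optimised at B3LYP-D3(BJ)/def2-SVP, the barrier in electronic energy above the minimum at the reactant end of the path in the gas phase comes to 36.4 kcal/mol at B3LYP-D3(BJ)/def2-SVP, 37.1 kcal/mol at B3LYP/def2-SVP and 42.8 kcal/mol at ωB97M-V/def2-TZVP.

What remains is the energy of the products against the reactant. The geometry's own level yields a reaction energy of 12.1 kcal/mol in electronic energy between the minima at the two ends of the path at B3LYP-D3(BJ)/def2-SVP in the gas phase. The single point with the dispersion term left out has a reaction energy of 11.8 kcal/mol in electronic energy between the minima at the two ends of the path at B3LYP/def2-SVP//B3LYP-D3(BJ)/def2-SVP in the gas phase. The last level returns a reaction energy of 15.7 kcal/mol in electronic energy between the minima at the two ends of the path at ωB97M-V/def2-TZVP//B3LYP-D3(BJ)/def2-SVP in the gas phase.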